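`C[C:5]([CH3:6])=[C:7](C)[C:4](c1ccccc1)=[O:9]`

Today you look at one position only: C4, and the eight groups tried on it, namely phenyl, methoxymethyl, cyano, pentafluorophenyl, cyclopropyl, 2-furyl, trifluoromethyl and 4-cyanophenyl. Everything else in the molecule stays as drawn from member to member. Take the phenyl member and read its reaction: `C[C:5]([CH3:6])=[C:7](C)[C:4](c1ccccc1)=[O:9]>>C[C:5](=[CH2:6])/[C:7](C)=[C:4](/c1ccccc1)[OH:9]`.

What do you look at to begin with? The hydrogen that moves. H6 sits on C6, a methyl carbon attached to C5, and it ends up on O9, the carbonyl oxygen attached to C4. So H6-C6 breaks and H6-O9 forms, both in the same step. One bond to hydrogen is lost and one is made.

What becomes of the atoms in between? Walk along the chain from O9 through C4, C7 and C5 to C6. In the reactant, O9 is double-bonded to C4, and C7 is double-bonded to C5. In the product, the double bonds have each moved over by one place. C7-C4 rises to a double bond, and C6-C5 rises to a double bond. C5-C7 drops to a single bond, and C4-O9 drops to a single bond. O9 now carries the former H6 as a hydroxyl group, and the end of the chain at C6 has become a methylene end.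

Now put some other members beside the phenyl one. Here is the cyano member, `C[C:5]([CH3:6])=[C:7](C)[C:4](=[O:9])C#N`, and here is the methoxymethyl member, `COC[C:4](=[O:9])[C:7](C)=[C:5](C)[CH3:6]`. Where does the difference sit? The group that varies is bonded directly to C4, the carbon that holds O9. Its own atoms are in none of the bonds drawn as changing, and the atoms that do react carry the same labels in all eight members.

How do you sort eight groups? Ask what kind of carbon is attached to C4. That atom is a carbon in every member. In four members, phenyl, 4-cyanophenyl, pentafluorophenyl and 2-furyl, it is a carbon of a ring drawn with alternating double bonds. The 4-cyanophenyl group has a cyano group on the ring atom opposite the point of attachment. The pentafluorophenyl group has fluorine on all five of its other ring carbons. The 2-furyl group is a five-membered ring holding one oxygen. In three members, methoxymethyl, trifluoromethyl and cyclopropyl, the attached carbon has single bonds only. The cyclopropyl group is a three-membered ring. In the cyano member, the attached carbon is triple-bonded to nitrogen.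

That leaves three open questions. How high is the barrier for each group? What does the transition state look like? And which other quantity moves from member to member along with the barrier?

Time for the energies. The setting, unless another is named: electronic energy, ωB97M-V/def2-TZVP//B3LYP-D3(BJ)/def2-SVP, the gas phase, with a barrier measured from the reactant at its lowest located minimum.

Start with the member you have already read, beside one with a singly bonded carbon on C4: the barrier in electronic energy above the reactant at its lowest located minimum at ωB97M-V/def2-TZVP//B3LYP-D3(BJ)/def2-SVP in the gas phase for the methoxymethyl member, 29.5 kcal/mol, is lower than that for the phenyl member, 32.2 kcal/mol. What about the cyano group and the pentafluorophenyl group? For this pair, the barrier in electronic energy above the reactant at its lowest located minimum at ωB97M-V/def2-TZVP//B3LYP-D3(BJ)/def2-SVP in the gas phase for the cyano member, 28.5 kcal/mol, and that for the pentafluorophenyl member, 29.0 kcal/mol, are about the same. Next, put a three-membered ring beside a five-membered one: the barrier in electronic energy above the reactant at its lowest located minimum at ωB97M-V/def2-TZVP//B3LYP-D3(BJ)/def2-SVP in the gas phase for the cyclopropyl member, 29.9 kcal/mol, and that for the 2-furyl member, 30.6 kcal/mol, are about the same. The remaining pair brings the trifluoromethyl group and the 4-cyanophenyl group, and here the barrier in electronic energy above the reactant at its lowest located minimum at ωB97M-V/def2-TZVP//B3LYP-D3(BJ)/def2-SVP in the gas phase for the trifluoromethyl member, 29.2 kcal/mol, is lower than that for the 4-cyanophenyl member, 31.5 kcal/mol. Over the eight groups, the calculation spreads the barriers across a range of 3.7 kcal/mol between the lowest and the highest value of the barrier in electronic energy above the reactant at its lowest located minimum at ωB97M-V/def2-TZVP//B3LYP-D3(BJ)/def2-SVP in the gas phase in the series.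

What is happening at the top of the climb, with H6 on its way across? A word on terms comes in here: by bond order is meant the Wiberg bond order in the IAO basis, by charge the IAO charge, at B3LYP-D3(BJ)/def2-SVP. How far has each member got at its saddle point? The transition state is central in all eight members. Take the phenyl member, where at the transition state of the phenyl member, H6-C6 and H6-O9 are about equally far along. Its optimised structure has H6-O9 at 1.25 Å and H6-C6 at 1.37 Å at the transition state of the phenyl member. Now compare the two distances in another pair of groups: the cyano member shows H6-O9 at 1.26 Å and H6-C6 at 1.37 Å at the transition state of the cyano member, and the cyclopropyl member shows H6-O9 at 1.23 Å and H6-C6 at 1.39 Å at the transition state of the cyclopropyl member.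

And the oxygen that receives the hydrogen? For three of the groups, the calculation has O9 with a charge of -0.46 e, O9 with a charge of -0.44 e at the transition state of the phenyl member and O9 with a charge of -0.42 e at the transition state of the cyano member.

Now the reaction energies, group by group, in the sorting you made above. The list opens with a reaction energy for the phenyl member of 10.8 kcal/mol in electronic energy between the reactant and the product, each at its lowest located minimum at ωB97M-V/def2-TZVP//B3LYP-D3(BJ)/def2-SVP in the gas phase and a reaction energy for the 4-cyanophenyl member of 10.0 kcal/mol in electronic energy between the reactant and the product, each at its lowest located minimum at ωB97M-V/def2-TZVP//B3LYP-D3(BJ)/def2-SVP in the gas phase. Beside them stand a reaction energy for the pentafluorophenyl member of 7.5 kcal/mol in electronic energy between the reactant and the product, each at its lowest located minimum at ωB97M-V/def2-TZVP//B3LYP-D3(BJ)/def2-SVP in the gas phase and a reaction energy for the 2-furyl member of 10.7 kcal/mol in electronic energy between the reactant and the product, each at its lowest located minimum at ωB97M-V/def2-TZVP//B3LYP-D3(BJ)/def2-SVP in the gas phase. Next come a reaction energy for the cyclopropyl member of 11.6 kcal/mol in electronic energy between the reactant and the product, each at its lowest located minimum at ωB97M-V/def2-TZVP//B3LYP-D3(BJ)/def2-SVP in the gas phase and a reaction energy for the methoxymethyl member of 9.5 kcal/mol in electronic energy between the reactant and the product, each at its lowest located minimum at ωB97M-V/def2-TZVP//B3LYP-D3(BJ)/def2-SVP in the gas phase. Then you have a reaction energy for the trifluoromethyl member of 8.1 kcal/mol in electronic energy between the reactant and the product, each at its lowest located minimum at ωB97M-V/def2-TZVP//B3LYP-D3(BJ)/def2-SVP in the gas phase and a reaction energy for the cyano member of 5.8 kcal/mol in electronic energy between the reactant and the product, each at its lowest located minimum at ωB97M-V/def2-TZVP//B3LYP-D3(BJ)/def2-SVP in the gas phase.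

Does the reaction energy go along with the barrier here?

Among the eight members, in twelve of the thirteen pairs that differ in both, the lower barrier in electronic energy above the reactant at its lowest located minimum at ωB97M-V/def2-TZVP//B3LYP-D3(BJ)/def2-SVP in the gas phase goes with the lower reaction energy between the reactant and the product, each at its lowest located minimum, in the other one with the higher; in three further pairs the barrier differs though the reaction energy does not.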